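`c1ccc([CH:6]=[N+:1]=[N-:2])cc1.FC(F)(F)[C:7]#[N:9]`

Five atoms make up the ring to watch: C6, N1, N2, N9 and C7. Take nothing about them on trust; here is the reaction as drawn, `c1ccc([CH:6]=[N+:1]=[N-:2])cc1.FC(F)(F)[C:7]#[N:9]>>FC(F)(F)[C:7]1=[N:9][N:2]=[N:1][C@@H:6]1c1ccccc1`.

As drawn, from left to right, this step is a 1,3-dipolar cycloaddition of a diazo compound to a nitrile.

Check the left side atom by atom. C6 carries a hydrogen and the phenyl ring, and it is double-bonded to N1. N1 is double-bonded to N2. N1 bears the positive formal charge and N2 the negative one. In the second molecule, C7 carries the trifluoromethyl group and is triple-bonded to N9. And the right side? There C6 is bonded to C7 and N2 is bonded to N9, and the drawn molecule has a five-membered ring holding C6, C7, N9, N2 and N1. Two bonds form, then: C6-C7 and N2-N9. C6-N1 drops to a single bond. C7-N9 is triple on the left and double on the right. C6 keeps its hydrogen and its phenyl ring, and C7 keeps the trifluoromethyl group. Anyone can check that much with a pencil. Distances and energies lie outside the drawing, and a sceptic asks for them with their terms stated.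

Barriers are counted from the complex of the two partners; unless something else is named they are given in electronic energy, in the gas phase, at B3LYP-D3(BJ)/def2-SVP. The bond orders are of Wiberg's kind, in the IAO basis.

How far apart do C6 and C7 stand at the opening of the stretch in which the bonds change, and N2 and N9? At 2% of the stretch of the path in which the bonds change the electronic energy at B3LYP-D3(BJ)/def2-SVP in the gas phase is 5.9 kcal/mol above the complex of the two partners, with C6-C7 at 2.59 Å (bond order 0.07), N2-N9 at 2.70 Å (0.04).

Where on that stretch does the transition state lie? The transition state comes at 42% of the stretch of the path in which the bonds change. Is a place on the stretch any measure of how far the bonds themselves have come? Judged by how far the bond changes have come at the transition state, 34% on average (under 40% early, over 60% late), the transition state is early; the per cent of the stretch says where it lies on the way, which is another measure. Along the path the bonds change in one stage.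

How high is the climb to that transition state? The calculation finds a barrier in electronic energy above the complex of the two partners at B3LYP-D3(BJ)/def2-SVP in the gas phase that comes to 14.3 kcal/mol. Beside it stands a barrier in electronic energy above the complex of the two partners at ωB97M-V/def2-TZVP//B3LYP-D3(BJ)/def2-SVP in the gas phase that comes to 15.9 kcal/mol.

What are C6-C7 and N2-N9 worth at the far side of the stretch, in length and in bond order? At 97% of the stretch of the path in which the bonds change the electronic energy at B3LYP-D3(BJ)/def2-SVP in the gas phase is 5.0 kcal/mol below the complex of the two partners, with C6-C7 at 1.52 Å (bond order 0.95), N2-N9 at 1.61 Å (0.88).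

The point at 97% of that stretch is not the path's end: its energy stands 3.2 kcal/mol above the minimum at the product end of the path. The whole step carries a reaction energy in electronic energy between the minima at the two ends of the path at B3LYP-D3(BJ)/def2-SVP in the gas phase that comes to -8.2 kcal/mol.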